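`C[C:3](C)=[O+:8][O-:7].C[OH:2]>>C[C:3](C)([O:8][OH:7])[O:2]C`

`N#CC[C:3](CC#N)=[O+:8][O-:7].C[OH:2]>>C[O:2][C:3](CC#N)(CC#N)[O:8][OH:7]`

The two reactions shown share their class: either one, taken from left to right as drawn, is an addition of the O-H bond of a single water or alcohol molecule across a carbonyl oxide, computed in the gas phase.

The single change between the two structures: on each of the two carbons attached to C3, the hydrogen member has a hydrogen atom where the cyano member has a cyano group. The cyano member therefore carries two cyano groups. Neither is on an atom whose bonds change: each is on a carbon next to C3, one carbon away from C3, on both sides of the reaction.

Left-hand side of the hydrogen member: the carbonyl oxide, with C3 double-bonded to O8, a positive charge on O8 and a negative charge on O7, plus methanol, where O2 carries H2. Left-hand side of the cyano member: the carbonyl oxide with the two cyano groups in those positions, plus the same methanol. Right-hand side of each member: one uncharged molecule, with C3 bonded to both O2 and O8, and a chain running from O8 through O7 to H2.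

Two bonds are new on the right: C3-O2 and O7-H2. O2-H2 is gone. C3-O8 drops to a single bond. All of this is the same in both members.

Lower means more negative or less positive, and a lower member is named only where the two differ by more than 1.0 kcal/mol; what is compared throughout is the reaction energy at B3LYP-D3(BJ)/def2-SVP in the gas phase; either member's reaction energy is a difference between the separate, relaxed molecules of the two sides: right-hand side less left-hand side; structures are not part of the comparison: reactants and products are those of B3LYP-D3(BJ)/def2-SVP, and so are the harmonic frequencies; free energy is meant at 298.15 K, with each molecule as an ideal gas at 1 atm; both reactions join two molecules into one; the entropy lost with the free motion of two molecules enters only the free energy, with a plus sign.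

In electronic energy the reaction energy of the hydrogen member is -43.7 kcal/mol and that of the cyano member -52.3 kcal/mol: the cyano member is lower in reaction energy by 8.6 kcal/mol.

In free energy, -28.1 kcal/mol is computed as the reaction energy of the hydrogen member, -36.6 kcal/mol as that of the cyano member; the two differ by 8.5 kcal/mol, with the cyano member the lower.

The difference, the cyano member's reaction energy less the hydrogen member's, is what a formal exchange would cost or give: the cyano member's reaction forwards together with the hydrogen member's backwards.

The step from electronic energy to free energy changes the reaction energy of the hydrogen member by +15.6 kcal/mol and that of the cyano member by +15.7 kcal/mol; the difference reads -8.6 kcal/mol in electronic energy and -8.5 kcal/mol in free energy and so changes by 0.1 kcal/mol.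

Within the class (132 counted pairs from 95 reactions), signs aside, the median is 15.4 kcal/mol for a reaction energy's shift and 0.7 kcal/mol for a difference's change, and 1.6 kcal/mol bounds the change in eight pairs out of ten; ranking is possible in electronic energy for 87 pairs: in free energy the ranking comes out the same in 79, opposite in 1, too close to call in 7; this pair was itself counted.

If a further pair from the class is to be judged, no correction is applied: the difference in electronic energy is taken over in free energy, and eight times out of ten that misses by 1.6 kcal/mol or less; the lower member stays the lower in 79 of 87 pairs that can be ranked; single reaction energies are shifted at least twice as much, 15.4 kcal/mol against 0.7 kcal/mol in the median; whether the harmonic treatment is right in itself, these counts do not say.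

The rule, applied to this pair, misses by 0.1 kcal/mol, within the 1.6 kcal/mol allowed; in electronic energy as in free energy, the lower reaction energy belongs to the cyano member.

How often such an estimate holds was counted on some computed cases of the class; for further cases it may hold less often.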